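`C=[C:9]1[C:2](=O)[CH:1](C)[CH:7]1C`

Four carbons make up the ring in which every bond change of this step takes place: C1, C2, C9 and C7. In `C=[C:9]1[C:2](=O)[CH:1](C)[CH:7]1C` they are joined as C1-C2, C2-C9, C9-C7 and C7-C1. C2 carries the carbonyl oxygen, C9 carries the methylene group outside the ring, and C1 and C7 each carry a methyl group. The step is `C=[C:9]1[C:2](=O)[CH:1](C)[CH:7]1C>>C/[CH:1]=[CH:7]/C.C=[C:9]=[C:2]=O`. Reading the two sides against each other, C1-C2 breaks and C7-C9 breaks. C1-C7 rises to a double bond in `C/C=C/C`, and C2-C9 rises to a double bond in `C=C=C=O`. At the saddle point the reacting atoms form a ring of four atoms, the same four carbons.

What has to be known before any height is quoted? The conventions must be fixed. Here the level is B3LYP-D3(BJ)/def2-SVP in the gas phase and the energies are given in electronic energy, unless something else is named; a barrier is counted from the minimum at the reactant end of the path. The saddle point and the minima on both sides were optimised at that level; each further level is a single point on those structures.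

The open questions are these. How high is the climb out of the reactant minimum? By how much does that number move when the level is changed? Which way does each change go? What does the dispersion term do to it?

The dispersion term comes up for inspection at the start: at B3LYP-D3(BJ)/def2-SVP, in electronic energy, the D3(BJ) dispersion term moves the barrier, counted from the minimum at the reactant end of the path, by 0.6 kcal/mol, which counts as about the same. Next in line is a change of both functional and basis set: going from B3LYP-D3(BJ)/def2-SVP to M06-2X/def2-TZVP//B3LYP-D3(BJ)/def2-SVP, in electronic energy in the gas phase, raises the barrier, counted from the minimum at the reactant end of the path, by 1.6 kcal/mol. The remaining level is treated the same way, and going from B3LYP-D3(BJ)/def2-SVP to ωB97M-V/def2-TZVP//B3LYP-D3(BJ)/def2-SVP, in electronic energy in the gas phase, raises the barrier, counted from the minimum at the reactant end of the path, by 4.2 kcal/mol.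

With the shifts told, what are the heights themselves? The calculation gives them side by side: the barrier in electronic energy above the minimum at the reactant end of the path in the gas phase, always with the saddle point and the minima on both sides as optimised at B3LYP-D3(BJ)/def2-SVP, comes to 60.8 kcal/mol at B3LYP-D3(BJ)/def2-SVP, 61.4 kcal/mol at B3LYP/def2-SVP, 62.3 kcal/mol at M06-2X/def2-TZVP and 65.0 kcal/mol at ωB97M-V/def2-TZVP.

One question is left: where does the product end of the path lie against the reactant end? At the geometry's own level the calculation gives a reaction energy of 39.5 kcal/mol in electronic energy between the minima at the two ends of the path at B3LYP-D3(BJ)/def2-SVP in the gas phase. Leaving out the dispersion term gives a reaction energy of 38.0 kcal/mol in electronic energy between the minima at the two ends of the path at B3LYP/def2-SVP//B3LYP-D3(BJ)/def2-SVP in the gas phase. The next single point yields a reaction energy of 39.6 kcal/mol in electronic energy between the minima at the two ends of the path at M06-2X/def2-TZVP//B3LYP-D3(BJ)/def2-SVP in the gas phase. The final single point yields a reaction energy of 43.2 kcal/mol in electronic energy between the minima at the two ends of the path at ωB97M-V/def2-TZVP//B3LYP-D3(BJ)/def2-SVP in the gas phase.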